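`O=[C:6]=[CH:8]Br.COC(OC)[CH:4]=[O:3]`

C8-C4 forms, C6-O3 forms, C8-C6 drops to a single bond and C4-O3 drops to a single bond; that is the full list for this step. The whole thing as drawn: `O=[C:6]=[CH:8]Br.COC(OC)[CH:4]=[O:3]>>COC(OC)[C@@H:4]1[C@H:8](Br)[C:6](=O)[O:3]1`.

One reactant is bromoketene, `O=[C:6]=[CH:8]Br`. C6 is its central carbon, double-bonded on one side to C8 and on the other to an oxygen that carries no label. C8 is the end carbon and holds one hydrogen and the bromine. The other reactant is dimethoxyacetaldehyde, `COC(OC)[CH:4]=[O:3]`. C4 is the aldehyde carbon and O3 is its oxygen. C4 holds one hydrogen, and its neighbouring carbon holds one hydrogen and two methoxy groups: together, the dimethoxymethyl group. None of the bonds inside that group is on the list of changes. All three species are drawn neutral.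

The product is `COC(OC)[C@@H:4]1[C@H:8](Br)[C:6](=O)[O:3]1`. It holds a four-membered ring with one oxygen and three carbons. Walking round it: O3, C6, C8, C4, and back to O3. The ring is a cyclic ester, with C6 as its carbonyl carbon, and the unlabelled oxygen stays on C6 as the carbonyl oxygen outside the ring. The bromine and its hydrogen stay on C8, now the ring carbon next to the carbonyl carbon. The aldehyde hydrogen and the dimethoxymethyl group stay on C4, now the ring carbon bonded to O3. The dimethoxymethyl group ends up outside the ring, with both methoxy groups intact. The bromine and the dimethoxymethyl group therefore stand on neighbouring ring carbons. C4 and C8 are both stereocentres in the product, and the drawing fixes the configuration at each.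

36 reactions that we have computed ourselves make up a card of this reaction's class: each, as drawn, a [2+2] cycloaddition of a ketene with a carbonyl compound to a beta-lactone, each with a path that joins its two ends; all of them pair a monosubstituted ketene with an aliphatic aldehyde, and vary in the group on the ketene's end carbon and in the group that bears the formyl group. The level is ωB97M-V/def2-TZVP//B3LYP-D3(BJ)/def2-SVP in the gas phase, the energies are electronic, and a barrier counts from the separated molecules. On the card the middle eight tenths of the barriers run from 11.7 kcal/mol to 22.3 kcal/mol, around a median of 17.1 kcal/mol. With each member left out in turn, the median of the others misses its barrier by 3.3 kcal/mol on the mean and comes within two kcal/mol for 44% of them. Left out in its turn, this reaction is given 17.0 kcal/mol. Its calculated barrier is 19.1 kcal/mol. Among the card's barriers this one lies inside the span that holds eight of ten. The estimate missed by 2.1 kcal/mol, too low; that is smaller than the card's mean error of 3.3 kcal/mol. At the saddle point, for C8-C4 the card's middle eight tenths run from 2.17 Å to 2.48 Å, the card's estimate is 2.31 Å, the calculated length 2.21 Å; for C6-O3 the card's middle eight tenths run from 1.66 Å to 1.99 Å, the card's estimate is 1.87 Å, the calculated length 1.91 Å. Judged by how far the bond changes have come, the transition state is early.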